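The reaction as drawn: `C=C/[CH:9]=[N+:5](/C)[O-:2].C[C:1](C1CC1)=[CH2:8]>>C=C[C@@H:9]1[N:5](C)[O:2][CH2:8][C@:1]1(C)C1CC1`. C9 carries a vinyl group and is double-bonded to N5, which carries a methyl group and O2. N5 has a formal positive charge and O2 a formal negative one. On the other molecule, C1 carries a methyl group and a cyclopropyl group, and C8 is a plain methylene end.

As drawn, from left to right, this step is a 1,3-dipolar cycloaddition of a nitrone to an alkene.

C9-C1 forms and O2-C8 forms, so a ring closes. That product ring has five members: O2, N5, C9, C1 and C8. C9-N5 drops to a single bond and C1-C8 drops to a single bond.

The forecaster reasoned that trading two pi bonds for two sigma bonds would make the step strongly downhill. It thought the lost conjugation between the vinyl group and the nitrone would trim that gain. For the barrier, the forecaster reasoned that the methyl and cyclopropyl groups would stabilise partial positive charge on C1 and help the addition. Against that, the forecaster expected C9 to pyramidalise and partly decouple the vinyl group, which would push the barrier up. It also thought the two groups on C1 would make the C9-C1 bond harder to form.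

Now the height of the climb. For the numbers, unless something else is named, an energy here is an electronic energy at ωB97M-V/def2-TZVP on geometries from B3LYP-D3(BJ)/def2-SVP in the gas phase and a barrier is counted from the separated molecules. The calculation arrives at a barrier of 20.7 kcal/mol at ωB97M-V/def2-TZVP//B3LYP-D3(BJ)/def2-SVP in the gas phase, in electronic energy, above the separated molecules. The blind forecast of 17.5 kcal/mol for the barrier in electronic energy above the separated molecules at ωB97M-V/def2-TZVP//B3LYP-D3(BJ)/def2-SVP in the gas phase came out 3.2 kcal/mol too low.

Next, the same structures at other levels: the barrier in electronic energy above the separated molecules in the gas phase, always with the saddle point and the minima on both sides as optimised at B3LYP-D3(BJ)/def2-SVP, comes to 16.1 kcal/mol at B3LYP-D3(BJ)/def2-SVP, 22.1 kcal/mol at B3LYP-D3(BJ)/def2-TZVP, 23.3 kcal/mol at ωB97X-D/def2-TZVP and 20.7 kcal/mol at ωB97M-V/def2-TZVP. Starting from the geometry's own level, from B3LYP-D3(BJ)/def2-SVP to B3LYP-D3(BJ)/def2-TZVP//B3LYP-D3(BJ)/def2-SVP the barrier, counted from the separated molecules, rises by 6.0 kcal/mol; both barriers are in electronic energy in the gas phase. Changing the functional as well, from B3LYP-D3(BJ)/def2-SVP to ωB97X-D/def2-TZVP//B3LYP-D3(BJ)/def2-SVP the barrier, counted from the separated molecules, rises by 7.2 kcal/mol; both barriers are in electronic energy in the gas phase.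

The continuum media come at the end of this list. With the first model, the barrier, counted from the separated molecules, rises by 3.3 kcal/mol on the way from the gas phase into a conductor-like polarizable continuum model of acetonitrile, at B3LYP-D3(BJ)/def2-SVP, in electronic energy. With the second, the barrier, counted from the separated molecules, rises by 3.1 kcal/mol on the way from the gas phase into the SMD (solvation model based on density) continuum model of acetonitrile, at B3LYP-D3(BJ)/def2-SVP, in electronic energy. Then comes the other solvent, where the barrier, counted from the separated molecules, rises by 1.8 kcal/mol on the way from the gas phase into a conductor-like polarizable continuum model of toluene, at B3LYP-D3(BJ)/def2-SVP, in electronic energy. Its second model completes the set: the barrier, counted from the separated molecules, rises by 2.4 kcal/mol on the way from the gas phase into the SMD (solvation model based on density) continuum model of toluene, at B3LYP-D3(BJ)/def2-SVP, in electronic energy.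

That leaves where the step leads. The step has a reaction energy of -27.9 kcal/mol at ωB97M-V/def2-TZVP//B3LYP-D3(BJ)/def2-SVP in the gas phase, in electronic energy, between the separate, relaxed molecules of the two sides. The blind forecast of -28.0 kcal/mol for the reaction energy in electronic energy between the separate, relaxed molecules of the two sides at ωB97M-V/def2-TZVP//B3LYP-D3(BJ)/def2-SVP in the gas phase came out 0.1 kcal/mol too low, which counts as a hit. The path has a reaction energy of -21.5 kcal/mol at ωB97M-V/def2-TZVP//B3LYP-D3(BJ)/def2-SVP in the gas phase, in electronic energy, between the minima at the two ends of the path. The geometry's own level gives a reaction energy of -13.5 kcal/mol at B3LYP-D3(BJ)/def2-SVP in the gas phase, in electronic energy, between the minima at the two ends of the path.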